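Question: how high is the barrier for the ring closure of `[H]/N=C(/C/C=N/C)OC` to `[H]/N=C1/CC(OC)N1C`, and how near does an estimate from the class of related reactions come to it?

Start with the drawings, `[H]/N=[C:6](/C/[CH:2]=[N:5]/C)[O:9]C>>[H]/N=[C:6]1/C[CH:2]([O:9]C)[N:5]1C`. In the open-chain reactant, C6 is the carbon of an imidate unit: it carries a double bond to an NH nitrogen, the methoxy oxygen O9, and a methylene group. That methylene group leads on to C2, which is doubly bonded to N5, and N5 bears a methyl group. In the product, C6 and C2 are still joined through the methylene carbon, and N5 now closes the chain, so the product holds a ring of four atoms. The methoxy group has changed its place and now stands on C2.

Three bonds tell the story. C6-N5 forms and closes the ring. C2-O9 forms and puts the methoxy group on its new carbon. C6-O9 breaks and releases the oxygen from its old carbon. C2-N5 drops to a single bond. At the transition state the reacting atoms form a ring of four atoms, namely C6, N5, C2 and O9.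

How far has the exchange of bonds come at the saddle point? For the meaning of such statements, the bond orders are of Wiberg's kind, in the IAO basis, at B3LYP-D3(BJ)/def2-SVP. On the position along the path, the saddle point is central. Among the bonds to oxygen, at the transition state, C6-O9 is further along than C2-O9. For the ring-closing bond, at the transition state, C6-N5 is less advanced than C2-O9.

How high is the climb? As the convention for the energies, barriers are counted from the minimum at the reactant end of the path; unless something else is named they are given in electronic energy, in the gas phase, at ωB97M-V/def2-TZVP//B3LYP-D3(BJ)/def2-SVP. The calculation finds an 84.5 kcal/mol barrier in electronic energy above the minimum at the reactant end of the path at ωB97M-V/def2-TZVP//B3LYP-D3(BJ)/def2-SVP in the gas phase. From one end of the path to the other it gives a reaction energy of 4.9 kcal/mol in electronic energy between the minima at the two ends of the path at ωB97M-V/def2-TZVP//B3LYP-D3(BJ)/def2-SVP in the gas phase.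

What can be said of the barrier from related reactions alone?

What makes these reactions one class: C6-N5 and C2-O9 form, C6-O9 breaks, and C2-N5 changes its bond order; one reactant molecule; the RGD1 data set, computed anew at B3LYP-D3(BJ)/def2-SVP. Nothing else is shared by rule. The numbers of the class are counted over 47 of the reactions of this class from the RGD1 data set that we have computed anew, each with a path of our own that joins its two ends.

The anchor is a median barrier of the class of 63.2 kcal/mol in electronic energy above the minimum at the reactant end of the path. Beside it stands a median reaction energy of the class of 21.1 kcal/mol in electronic energy. Applied to the present case, the class card's estimate of 62.8 kcal/mol for the barrier in electronic energy above the minimum at the reactant end of the path at ωB97M-V/def2-TZVP//B3LYP-D3(BJ)/def2-SVP in the gas phase, made without this reaction, came out 21.7 kcal/mol too low. How reliable is such a card over its own members? The test by leaving out yields a mean absolute error of 12.3 kcal/mol for the card's own estimate of the barrier in electronic energy (the median of the other members), each member left out in turn. By the same count, for 2% of the members the left-out estimate lies within two kcal/mol of the calculated barrier.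

Now the lengths. For the new bond to oxygen the card has a median C2-O9 length of 1.72 Å at the transition states of the class and a 10th-percentile C2-O9 length of 1.59 Å. For the ring-closing bond it has a 90th-percentile C6-N5 length of 2.41 Å. The optimised saddle point of this reaction shows C6-N5 at 2.25 Å and C2-O9 at 1.77 Å and C6-O9 at 2.13 Å at the transition state. For the ring-closing bond, the class card's estimate of 2.18 Å for C6-N5 at the transition state, made without this reaction, came out 0.07 Å too short. For the new bond to oxygen, the class card's estimate of 1.71 Å for C2-O9 at the transition state, made without this reaction, came out 0.06 Å too short. For the bond that is given up, the class card's estimate of 2.18 Å for C6-O9 at the transition state, made without this reaction, came out 0.05 Å too long.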